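Two bonds have to be made in `CC(=O)[CH:2]=[N+:1]=[N-:8].NC(=O)[CH:9]=[CH2:5]>>CC(=O)[C@@H:2]1[N:1]=[N:8][C@H:9](C(N)=O)[CH2:5]1`: C2-C5 and N8-C9. As drawn, from left to right, this step is a 1,3-dipolar cycloaddition of a diazo compound to an alkene. Nothing is cut away outright; C2-N1 drops to a single bond and C5-C9 drops to a single bond. The left-hand molecule is a diazo ketone, `CC(=O)[CH:2]=[N+:1]=[N-:8]`: an acetyl group and one hydrogen sit on C2, C2 is doubly bonded to N1, and N1 carries a formal positive charge and is doubly bonded to the end nitrogen N8, which carries a formal negative charge. Its partner is acrylamide, `[CH2:5]=[CH:9]C(N)=O`, an alkene with the amide group on C9 and a bare methylene end at C5. The product, `CC(=O)[C@H:2]1[CH2:5][C@@H:9](C(N)=O)[N:8]=[N:1]1`, is an uncharged five-membered ring with two neighbouring nitrogens. In it, N1 has C2 as its one carbon neighbour, N8 has C9, and C5 is the ring methylene between C2 and C9. C2 bears the acetyl group and C9 the amide group, each with one hydrogen, and both carbons are drawn as stereocentres with a set configuration. The formal charges on N1 and N8 are gone, and the one double bond in the ring joins those two nitrogens.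

Only the level of the energy changes: the geometries are those of B3LYP-D3(BJ)/def2-SVP; the energies are electronic, in the gas phase; by reaction energy is meant the difference between the separate, relaxed molecules of the two sides. For this step the calculation gives a reaction energy of -28.7 kcal/mol at B3LYP-D3(BJ)/def2-SVP and of -22.7 kcal/mol at B3LYP-D3(BJ)/def2-TZVP, a shift of +6.0 kcal/mol. In this class, with 719 steps counted, the median shift is +4.7 kcal/mol, with eight of ten between +3.8 kcal/mol and +6.3 kcal/mol; this step, one of those counted, lies inside that span. As to a further step of the class, the class's rule gives its reaction energy at B3LYP-D3(BJ)/def2-TZVP as the one at B3LYP-D3(BJ)/def2-SVP plus 4.7 kcal/mol; the margin is 1.6 kcal/mol, as far as that span reaches from the median; it is the shift's spread that the margin measures: how near either level comes to the true value is another matter. Applied to this step, the rule turns -28.7 kcal/mol into -24.0 kcal/mol (plus 4.7 kcal/mol); the value computed at B3LYP-D3(BJ)/def2-TZVP is -22.7 kcal/mol, a gap of 1.3 kcal/mol, inside the margin. This step's reaction energy is better taken from ωB97M-V/def2-TZVP, which on the same geometries gives -33.5 kcal/mol.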